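The forecaster's first thought fell on the sulfur atom in `C[C:7]1=[CH:10][CH:5]=[C:6](c2c(F)c(F)c(F)c(F)c2F)[CH2:1][S:2](=O)(=O)[CH2:8]1>>C[C:7](/[CH:10]=[CH:5]\[C:6](c1c(F)c(F)c(F)c(F)c1F)=[CH2:1])=[CH2:8].O=[S:2]=O`. As drawn, from left to right, this step is a cheletropic loss of sulfur dioxide from a 2,7-dihydrothiepine 1,1-dioxide to a hexa-1,3,5-triene whose middle double bond is cis along the chain. What can be read from the drawing alone? The reactant is a seven-membered ring in which one sulfur atom carries two oxygens. S2 is bonded to C1 and to C8, and both of those bonds break. C6, next to C1, bears the pentafluorophenyl ring. C7, next to C8, bears the methyl group. C1-C6, C5-C10 and C7-C8 each rises to a double bond, while C6-C5 and C10-C7 each drops to a single bond. Three things need an answer: how long the two breaking bonds become at the top of the path, how high that top lies, and what the transition state looks like.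

The forecaster reasoned that both bonds would break in a single event. It argued, mistakenly, that the pentafluorophenyl ring could spread out the charge and radical character developing near C1; that ring sits on C6, the middle carbon of an allyl unit, so neither can spread into it from C1. On the forecaster's premise, C1-S2 should stretch beyond C8-S2 at the transition state. The forecaster assumed that the methyl group on C7 would mildly hinder charge at C8, so that C8-S2 would stay the shorter of the two. The forecaster reasoned that the gain in conjugation should ease the climb, and that sulfur dioxide should help as a good leaving fragment. It judged that both bonds would be stretched but unbroken at the top. It expected the diene to have shifted only partly. It concluded that the transition state would be central.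

Now to the structures themselves. How long are the two bonds before anything happens? The ring at the start has C1-S2 measuring 1.86 Å at the reactant end of the path and C8-S2 measuring 1.83 Å. What does the saddle point do to the bond at C1? The optimised structure has C1-S2 measuring 2.53 Å at the transition state. The forecast of 2.35 Å for C1-S2 is 0.18 Å shorter than the calculated value. The bond at C8 is the next question. The same structure has C8-S2 measuring 2.14 Å. The forecast of 2.15 Å for C8-S2 is 0.01 Å longer than the calculated value and counts as a hit.

What does all this cost in energy? Unless something else is named, an energy here is an electronic energy at ωB97M-V/def2-TZVP on geometries from B3LYP-D3(BJ)/def2-SVP in the gas phase, and a barrier is counted from the reactant at its lowest located minimum. Between the two sides of the step stands a reaction energy of 27.3 kcal/mol in electronic energy between the separate, relaxed molecules of the two sides at ωB97M-V/def2-TZVP//B3LYP-D3(BJ)/def2-SVP in the gas phase. And how high is the saddle point? The calculation arrives at a 38.3 kcal/mol barrier in electronic energy above the reactant at its lowest located minimum at ωB97M-V/def2-TZVP//B3LYP-D3(BJ)/def2-SVP in the gas phase. The blind forecast of 27.0 kcal/mol for the barrier in electronic energy above the reactant at its lowest located minimum at ωB97M-V/def2-TZVP//B3LYP-D3(BJ)/def2-SVP in the gas phase lies 11.3 kcal/mol under the calculated value.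

How much of each bond is left at that point? Charges are IAO charges and bond orders are Wiberg bond orders in the IAO basis, at B3LYP-D3(BJ)/def2-SVP. The saddle point carries C1-S2 with a bond order of 0.20 at the transition state and C8-S2 with a bond order of 0.42. What of the carbon chain? It has C1-C6 with a bond order of 1.56, C5-C10 with a bond order of 1.54 and C7-C8 with a bond order of 1.35. Its two remaining links stand at C6-C5 with a bond order of 1.25 and C10-C7 with a bond order of 1.32.

How far has each breaking bond come along the whole path? C1-S2 has made 73% of its change in bond order, and C8-S2 has made 46% of its change in bond order. C1-S2 is further along than C8-S2 at the transition state. Along the path the bonds change in one stage, with a synchronicity of 0.77 at the transition state. The two breaking bonds have made 59% of their change in bond order on average at the transition state. The blind forecast that the transition state would be central holds: the transition state is central.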